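`c1coc([C:9]2=[CH:8][CH2:5][CH2:7]2)c1>>c1coc([C:9]([CH:8]=[CH2:5])=[CH2:7])c1`

`C1CC([C:9]2=[CH:8][CH2:5][CH2:7]2)C1>>C1CC([C:9]([CH:8]=[CH2:5])=[CH2:7])C1`

Taken from left to right as drawn, each of the two reactions is an electrocyclic ring opening of a cyclobutene.

Same in both members: the left-hand side is a cyclobutene, its four-membered ring holding one double bond, and the right-hand side is an open-chain diene. The reacting ring runs C9, C8, C5, C7 and back to C9. C7-C5 breaks, and that ring is open on the right-hand side. C7-C9 rises to a double bond. C8-C5 rises to a double bond. C9-C8 drops to a single bond. The one group that changes: a 2-furyl group in the 2-furyl member, a cyclobutyl group in the cyclobutyl member. On the left-hand side it sits on C9, a ring atom of the double bond. On the right-hand side it sits on C9 again, now the atom joined to C7 by a double bond and to C8 by a single bond. Either way, it stands directly on an atom whose bonds change.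

One definition serves both members: right-hand side less left-hand side, taken between the reactant and the product, each at its lowest located minimum; what is compared throughout is the reaction energy at B3LYP-D3(BJ)/def2-SVP in the gas phase; structures are not part of the comparison: reactants and products are those of B3LYP-D3(BJ)/def2-SVP, and so are the harmonic frequencies; two reaction energies within 1.0 kcal/mol of each other are too close to call; otherwise the more negative one is named as the lower; in the free energies the temperature is 298.15 K and each molecule is an ideal gas at 1 atm.

The 2-furyl member's reaction energy in electronic energy amounts to -6.2 kcal/mol, the cyclobutyl member's to -9.2 kcal/mol; the difference comes to 3.0 kcal/mol, and the lower value belongs to the cyclobutyl member.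

For the reaction energy in free energy the calculation returns -7.2 kcal/mol for the 2-furyl member and -9.8 kcal/mol for the cyclobutyl member: a difference of 2.6 kcal/mol, and the cyclobutyl member lies lower.

Subtracting the 2-furyl member's reaction energy from the cyclobutyl member's gives the energy of a formal exchange: the cyclobutyl member's reaction forwards, the 2-furyl member's backwards.

Between electronic energy and free energy the shifts in reaction energy are -1.0 kcal/mol for the 2-furyl member, -0.6 kcal/mol for the cyclobutyl member; the difference was -3.0 kcal/mol and becomes -2.6 kcal/mol: a change of 0.4 kcal/mol.

In this class, where 177 pairs of 120 reactions are counted, the median shift of a reaction energy is 1.2 kcal/mol in size, the median change of a difference 0.4 kcal/mol; eight in ten differences change by 0.7 kcal/mol or less; 114 pairs can be ranked in electronic energy, and in free energy the ranking is unchanged in 108, reversed in none and lost, as too close, in 6; the pairs counted for the class include this pair.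

Given a further pair from this class, the difference in free energy can be put equal to the one in electronic energy, a rule that is off by 0.7 kcal/mol or less eight times out of ten; in 108 of the 114 ranked pairs the lower member stays the same; one reaction energy alone shifts by 1.2 kcal/mol in the median, at least double the 0.4 kcal/mol of a difference; the 0.7 kcal/mol reflects how the differences scatter, not how accurate the harmonic treatment is.

This pair: a change of 0.4 kcal/mol in the difference, within the 0.7 kcal/mol that covers eight pairs in ten; the ranking is the same both times: the cyclobutyl member lies lower in electronic energy and in free energy.

How often such an estimate holds was counted on some computed cases of the class; for further cases it may hold less often.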